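Question: for the methyl shift that turns `[H]/N=[N+](/C)N[O-]` into `[H]/N=N\NOC`, how does the computed barrier of one saddle point depend on the level at which its energy is evaluated?

Answer. Start with the drawn structures, `[H]/[N:1]=[N+:5](\N[O-:4])[CH3:3]>>[H]/[N:1]=[N:5]\N[O:4][CH3:3]`. In the reactant the methyl carbon C3 sits on N5, which carries the formal positive charge. N5 is doubly bonded to N1, and N1 bears a hydrogen. The third neighbour of N5 is an unlabelled nitrogen with one hydrogen, and that nitrogen holds O4, which carries the formal negative charge. The two charged atoms are thus separated by one atom only, and the methyl group stands on the cationic one. In the product the methyl group stands on O4, N5 has two neighbours, and neither atom carries a formal charge. Reading the two drawings against each other, C3-N5 breaks and C3-O4 forms, both in the same step. The chain from N1 through N5 and the middle nitrogen to O4 stays connected throughout, and no atom other than C3 changes its partner.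

The saddle point and the minima on both sides of it were optimised at B3LYP-D3(BJ)/def2-SVP in the gas phase; every other level enters as a single point on those geometries. Three things are open. What does the dispersion term contribute to the climb? What happens to the barrier on going from the geometry's own level to each of the other levels? And how high is the barrier at each of them?

An energy convention is needed from here on: what follows is electronic energy at B3LYP-D3(BJ)/def2-SVP in the gas phase wherever nothing else is named, with each barrier counted from the minimum at the reactant end of the path.

The dispersion term is taken up at this point. For the migrating methyl group, at B3LYP-D3(BJ)/def2-SVP, in electronic energy, the D3(BJ) dispersion term moves the barrier, counted from the minimum at the reactant end of the path, by 0.0 kcal/mol, which counts as about the same.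

Now come the two remaining levels. For the same saddle point, in electronic energy in the gas phase, the change from B3LYP-D3(BJ)/def2-SVP to M06-2X/def2-TZVP//B3LYP-D3(BJ)/def2-SVP raises the barrier, counted from the minimum at the reactant end of the path, by 2.1 kcal/mol. Next, in electronic energy in the gas phase, the change from B3LYP-D3(BJ)/def2-SVP to ωB97M-V/def2-TZVP//B3LYP-D3(BJ)/def2-SVP moves the barrier, counted from the minimum at the reactant end of the path, by 0.9 kcal/mol, which counts as about the same.

With the shifts stated, the barriers themselves can be set side by side. For the transfer of C3 from N5 to O4, the barrier in electronic energy above the minimum at the reactant end of the path in the gas phase, always with the saddle point and the minima on both sides as optimised at B3LYP-D3(BJ)/def2-SVP, comes to 54.4 kcal/mol at B3LYP-D3(BJ)/def2-SVP, 54.4 kcal/mol at B3LYP/def2-SVP, 56.5 kcal/mol at M06-2X/def2-TZVP and 53.5 kcal/mol at ωB97M-V/def2-TZVP.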